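`C[N:5]1[C:8](=[O:10])[C:9](=[O:3])[CH:2]=[C:7]1c1cccc([N+](=O)[O-])c1`

Two bonds have to be broken, N5-C8 and C8-C9, in the reaction as drawn: `C[N:5]1[C:8](=[O:10])[C:9](=[O:3])[CH:2]=[C:7]1c1cccc([N+](=O)[O-])c1>>C/[N:5]=[C:7](\c1cccc([N+](=O)[O-])c1)[CH:2]=[C:9]=[O:3].[C-:8]#[O+:10]`. The step drawn here, read from left to right, is a loss of carbon monoxide from a pyrrole-2,3-dione to an imidoylketene. The reactant `C[N:5]1[C:8](=[O:10])[C:9](=[O:3])[CH:2]=[C:7]1c1cccc([N+](=O)[O-])c1` contains a five-membered ring made up of N5, C8, C9, C2 and C7. N5 is the ring nitrogen: it bears a methyl group and is bonded to C7 and C8. C8 carries O10 as a carbonyl group, and the neighbouring ring atom C9 carries O3 in the same way, which places two carbonyl groups side by side in the ring. C2 bears the one hydrogen on the ring and is joined to C7 by a double bond. C7 bears the aryl substituent, a phenyl ring with a nitro group meta to the point of attachment. Both broken bonds lie at C8, so this atom loses both its ring neighbours and the five-membered ring opens. In the open-chain product `C/[N:5]=[C:7](/[CH:2]=[C:9]=[O:3])c1cccc([N+](=O)[O-])c1`, N5-C7 rises to a double bond, giving an imine unit with the methyl group on N5 and the aryl group on C7. C9-C2 rises to a double bond and C2-C7 drops to a single bond; C2 keeps its hydrogen, and C9 now bears C2 and O3 alone, as the ketene end of the chain. C9-O3 is drawn as a double bond on both sides. C8 is left bonded to O10 alone in `[C-:8]#[O+:10]`, where C8-O10 rises to a triple bond. Gas phase, electronic energies, barriers from the reactant at its lowest located minimum; the geometries come from B3LYP-D3(BJ)/def2-SVP. At B3LYP/def2-SVP this step's barrier is 44.9 kcal/mol, at B3LYP-D3(BJ)/def2-SVP 44.7 kcal/mol: a move by -0.2 kcal/mol. The 125 steps of its class computed alike show -0.6 kcal/mol in the median for that change, eight of ten between -1.1 kcal/mol and -0.2 kcal/mol: this step lies at the upper edge of that span. A next step of this class computed alike: its barrier at B3LYP/def2-SVP plus the class's median, give or take 0.5 kcal/mol, is what to expect at B3LYP-D3(BJ)/def2-SVP: it held in eight of ten or more of these steps. For this step too the sum came within the allowance: 44.3 kcal/mol, 0.4 kcal/mol from its barrier at B3LYP-D3(BJ)/def2-SVP; with nothing added the two barriers lie 0.2 kcal/mol apart; this step is one of the 125 steps counted.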